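Which bonds must change in `COC(=O)O[C:3]1=[C:7](C)[CH2:9]S[CH2:8]1>>COC(=O)O[c:3]1[c:7](C)[cH:9]s[cH:8]1.[H][H]`? H9-H8 forms, H9-C9 breaks and C8-H8 breaks. The drawn ring has five members, with C9 and C8 each bonded to the sulfur, H9 on C9 and H8 on C8. In the ring, C9-C7 and C3-C8 gain double-bond character and C7-C3 drops to a single bond. As drawn, from left to right, this step is a loss of dihydrogen from a five-membered ring (a 1,4-elimination across the ring).

Before trusting any barrier for this step, a sceptic asks where the path was found. The saddle point and the minima on both sides were optimised at B3LYP-D3(BJ)/def2-SVP, and every other level here is a single point on those geometries. Before any energy enters, one convention has to be fixed: the setting, unless another is named: electronic energy, B3LYP-D3(BJ)/def2-SVP, the gas phase, with a barrier measured from the reactant at its lowest located minimum. How high is the saddle point at each level, and how far does the number differ from one level to the next?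

What does a new basis set alone do? In electronic energy in the gas phase, the change from B3LYP-D3(BJ)/def2-SVP to B3LYP-D3(BJ)/def2-TZVP//B3LYP-D3(BJ)/def2-SVP moves the barrier, counted from the reactant at its lowest located minimum, by 0.4 kcal/mol: the two values count as about the same. A new functional on the first basis set is the next thing to check. In electronic energy in the gas phase, the change from B3LYP-D3(BJ)/def2-SVP to PBE0-D3(BJ)/def2-SVP//B3LYP-D3(BJ)/def2-SVP moves the barrier, counted from the reactant at its lowest located minimum, by 0.2 kcal/mol: the two values count as about the same. And with both changed at once? In electronic energy in the gas phase, the change from B3LYP-D3(BJ)/def2-SVP to PBE0-D3(BJ)/def2-TZVP//B3LYP-D3(BJ)/def2-SVP moves the barrier, counted from the reactant at its lowest located minimum, by 0.5 kcal/mol: the two values count as about the same. What of a further functional with the new basis set? In electronic energy in the gas phase, the change from B3LYP-D3(BJ)/def2-SVP to ωB97M-V/def2-TZVP//B3LYP-D3(BJ)/def2-SVP raises the barrier, counted from the reactant at its lowest located minimum, by 3.6 kcal/mol. And one more functional, back on the first basis set? In electronic energy in the gas phase, the change from B3LYP-D3(BJ)/def2-SVP to ωB97X-D/def2-SVP//B3LYP-D3(BJ)/def2-SVP raises the barrier, counted from the reactant at its lowest located minimum, by 5.5 kcal/mol.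

The shifts still leave open the height of the saddle point itself. What are the barriers, level by level? The barrier in electronic energy above the reactant at its lowest located minimum in the gas phase, always with the saddle point and the minima on both sides as optimised at B3LYP-D3(BJ)/def2-SVP, comes to 61.9 kcal/mol at B3LYP-D3(BJ)/def2-SVP, 62.3 kcal/mol at B3LYP-D3(BJ)/def2-TZVP, 61.7 kcal/mol at PBE0-D3(BJ)/def2-SVP, 61.4 kcal/mol at PBE0-D3(BJ)/def2-TZVP, 65.5 kcal/mol at ωB97M-V/def2-TZVP and 67.4 kcal/mol at ωB97X-D/def2-SVP.

One question remains: what lies between the two sides of the step, the starting ring on one and the new ring plus dihydrogen on the other? For the first pair of levels the calculation has a reaction energy that comes to 17.3 kcal/mol between the separate, relaxed molecules of the two sides, in electronic energy at B3LYP-D3(BJ)/def2-SVP in the gas phase and a reaction energy that comes to 15.2 kcal/mol between the separate, relaxed molecules of the two sides, in electronic energy at B3LYP-D3(BJ)/def2-TZVP//B3LYP-D3(BJ)/def2-SVP in the gas phase. Next stand a reaction energy that comes to 20.7 kcal/mol between the separate, relaxed molecules of the two sides, in electronic energy at PBE0-D3(BJ)/def2-SVP//B3LYP-D3(BJ)/def2-SVP in the gas phase and a reaction energy that comes to 18.6 kcal/mol between the separate, relaxed molecules of the two sides, in electronic energy at PBE0-D3(BJ)/def2-TZVP//B3LYP-D3(BJ)/def2-SVP in the gas phase. The closing pair is a reaction energy that comes to 18.3 kcal/mol between the separate, relaxed molecules of the two sides, in electronic energy at ωB97M-V/def2-TZVP//B3LYP-D3(BJ)/def2-SVP in the gas phase and a reaction energy that comes to 21.0 kcal/mol between the separate, relaxed molecules of the two sides, in electronic energy at ωB97X-D/def2-SVP//B3LYP-D3(BJ)/def2-SVP in the gas phase.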